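`O=[C:3]1[CH:7]=[CH:5][C@H:4]1c1cccnc1`

C3-C4 is the one bond that has to break in `O=[C:3]1[CH:7]=[CH:5][C@H:4]1c1cccnc1>>O=[C:3]=[CH:7]/[CH:5]=[CH:4]/c1cccnc1`, and no new bond has to form. The reactant holds a four-membered ring with a carbonyl group in it and a pyridine ring as its substituent. In that ring, C3 bears the carbonyl oxygen, C7 and C5 share the ring double bond, and C4 carries a hydrogen and the pyridine ring. C3 and C4 are neighbours, and C7 and C5 link them along the other side. C4 is drawn as a stereocentre, and in the drawn product it is a doubly bonded carbon with one hydrogen.

With C3-C4 gone, what remains is an open chain C3, C7, C5, C4, with the oxygen still on C3 and the pyridine ring still on C4. Set the two drawings side by side: C3-C7 rises to a double bond, C7-C5 drops to a single bond, and C5-C4 rises to a double bond. C3 then carries two double bonds, one to the oxygen and one to C7. The step drawn here, read from left to right, is an electrocyclic ring opening of a cyclobutenone to a vinylketene.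

Now the path, followed from the reactant end. The level is B3LYP-D3(BJ)/def2-SVP in the gas phase and the energies are given in electronic energy, unless something else is named; a barrier is counted from the minimum at the reactant end of the path. By bond order is meant the Wiberg bond order in the IAO basis, by charge the IAO charge. The path runs in one stage. The bond to look at is C3-C4. At 24% of the stretch of the path in which the bonds change the electronic energy at B3LYP-D3(BJ)/def2-SVP in the gas phase is 10.1 kcal/mol above the minimum at the reactant end of the path, with C3-C4 at 1.80 Å (bond order 0.75).

At which place on the path has C3-C4 made half of its change? C3-C4 has made half of its change by 54% of the stretch of the path in which the bonds change.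

Where does the transition state lie? The transition state comes at 58% of that stretch. What are the length and the bond order of C3-C4 there? At 58% of the stretch of the path in which the bonds change the electronic energy at B3LYP-D3(BJ)/def2-SVP in the gas phase is 18.7 kcal/mol above the minimum at the reactant end of the path, with C3-C4 at 2.11 Å (bond order 0.41).

How high is this saddle point? The calculation gives a barrier of 18.7 kcal/mol at B3LYP-D3(BJ)/def2-SVP in the gas phase, in electronic energy, above the minimum at the reactant end of the path. Beside it stands a barrier of 23.4 kcal/mol at ωB97M-V/def2-TZVP//B3LYP-D3(BJ)/def2-SVP in the gas phase, in electronic energy, above the minimum at the reactant end of the path.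

How does the breaking bond stand at the transition state, measured by its bond order? At the transition state the breaking bond stands at 56% of its change in bond order; under 40% counts as early and over 60% as late, so it is central; the per cent of the stretch measures something else, the place on the way.

Beyond the saddle point, C3-C4 is again the bond to look at. At 95% of the stretch of the path in which the bonds change the electronic energy at B3LYP-D3(BJ)/def2-SVP in the gas phase is 8.5 kcal/mol above the minimum at the reactant end of the path, with C3-C4 at 2.42 Å (bond order 0.11). The point at 95% of that stretch is not the path's end: its energy stands 17.8 kcal/mol above the minimum at the product end of the path. For the step as drawn there is a reaction energy of -9.3 kcal/mol at B3LYP-D3(BJ)/def2-SVP in the gas phase, in electronic energy, between the minima at the two ends of the path.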